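In `CC(C)C[CH2:1]/[CH:9]=[CH:4]\[CH:7]=[CH2:6]` the carbon C1 is a methylene group that carries the migrating hydrogen H1 and, on its other side, an isobutyl group. C1 is bonded to C9, one end of the inner double bond C9-C4, drawn cis. C4 is joined by a single bond to C7, and C7 bears the terminal methylene carbon C6. The chain C1, C9, C4, C7, C6 thus runs from a saturated carbon through a conjugated diene to an unsubstituted end. In the product `CC(C)C/[CH:1]=[CH:9]\[CH:4]=[CH:7]/[CH3:6]` the former H1 sits on C6, which has turned into a methyl group. Reading one drawing against the other, H1-C1 breaks and H1-C6 forms. C1-C9 rises to a double bond, and so does C4-C7. C9-C4 drops to a single bond, and C7-C6 drops to a single bond as well. The diene has moved one position along the chain toward the isobutyl group, and both of its double bonds now carry a carbon substituent at each end. The whole change is written as one step, `CC(C)C[CH2:1]/[CH:9]=[CH:4]\[CH:7]=[CH2:6]>>CC(C)C/[CH:1]=[CH:9]\[CH:4]=[CH:7]/[CH3:6]`. How high does the saddle point of this hydrogen shift lie, and how does the value depend on the level chosen for the energy? A convention is needed here: barriers are counted from the reactant at its lowest located minimum; unless something else is named they are given in electronic energy, in the gas phase, at B3LYP-D3(BJ)/def2-SVP. The saddle point and both minima were optimised at B3LYP-D3(BJ)/def2-SVP, and the remaining levels are single points on those structures. For the step at the level of the optimisation the calculation finds a barrier of 36.3 kcal/mol in electronic energy above the reactant at its lowest located minimum at B3LYP-D3(BJ)/def2-SVP in the gas phase. The two sides of the step are separated by a reaction energy in electronic energy between the separate, relaxed molecules of the two sides at B3LYP-D3(BJ)/def2-SVP in the gas phase that comes to -3.2 kcal/mol. What do the other levels give for the same saddle point? Listed side by side, the barrier in electronic energy above the reactant at its lowest located minimum in the gas phase, always with the saddle point and the minima on both sides as optimised at B3LYP-D3(BJ)/def2-SVP, comes to 36.3 kcal/mol at B3LYP-D3(BJ)/def2-SVP, 38.9 kcal/mol at M06-2X/6-311+G(d,p), 39.4 kcal/mol at M06-2X/def2-TZVP and 39.9 kcal/mol at ωB97M-V/def2-TZVP. Taking the levels one after another, in electronic energy in the gas phase, the change from B3LYP-D3(BJ)/def2-SVP to M06-2X/6-311+G(d,p)//B3LYP-D3(BJ)/def2-SVP raises the barrier, counted from the reactant at its lowest located minimum, by 2.6 kcal/mol. With the next basis set, in electronic energy in the gas phase, the change from B3LYP-D3(BJ)/def2-SVP to M06-2X/def2-TZVP//B3LYP-D3(BJ)/def2-SVP raises the barrier, counted from the reactant at its lowest located minimum, by 3.2 kcal/mol. Finally, in electronic energy in the gas phase, the change from B3LYP-D3(BJ)/def2-SVP to ωB97M-V/def2-TZVP//B3LYP-D3(BJ)/def2-SVP raises the barrier, counted from the reactant at its lowest located minimum, by 3.6 kcal/mol.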